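`Clc1ccc(/[CH:8]=[S+:1]/[O-:3])cc1.c1coc([C:2]#[CH:4])c1`

A chloro-substituted aryl ring sits on C8 of the sulfine, which also carries one hydrogen, and S1 links C8 to O3. On the alkyne, a furan ring sits on C2, and C4 carries only hydrogen. The reaction as drawn is `Clc1ccc(/[CH:8]=[S+:1]/[O-:3])cc1.c1coc([C:2]#[CH:4])c1>>Clc1ccc([C@@H:8]2[S:1][O:3][CH:4]=[C:2]2c2ccco2)cc1`.

As drawn, from left to right, this step is a 1,3-dipolar cycloaddition of a sulfine (a thiocarbonyl oxide) to an alkyne.

Which bonds change? Two bonds form, C8-C2 and O3-C4. C8-S1 drops to a single bond, and C2-C4 drops from a triple to a double bond. The product holds a five-membered ring.

How high should the barrier be? The forecaster judged sulfines and alkynes to be sluggish partners. Conjugation with the aryl ring should stabilize the reactant side, and that conjugation should be paid for as C8 turns tetrahedral. The substituents at C8 and C2 should push the barrier up as well.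

How much energy should the step release? The forecaster reasoned that two strong sigma bonds would replace two weaker pi bonds. Conjugation of the product alkene with the furan should add to that gain. The forecaster argued that the weak sulfur-oxygen bond would cost energy, and it reasoned that lost aryl conjugation at C8 would cost more. The step should still run downhill, with these losses limiting the energy released.

Barriers are counted from the separated molecules; unless something else is named they are given in electronic energy, in the gas phase, at ωB97M-V/def2-TZVP//B3LYP-D3(BJ)/def2-SVP.

How high is the saddle point? The calculation arrives at a barrier in electronic energy above the separated molecules at ωB97M-V/def2-TZVP//B3LYP-D3(BJ)/def2-SVP in the gas phase that comes to 18.6 kcal/mol. The blind forecast of 23.0 kcal/mol for the barrier in electronic energy above the separated molecules at ωB97M-V/def2-TZVP//B3LYP-D3(BJ)/def2-SVP in the gas phase was 4.4 kcal/mol too high.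

What does zero-point energy do to that figure? Going from electronic energy to electronic energy with zero-point energy at B3LYP-D3(BJ)/def2-SVP in the gas phase moves the barrier, counted from the separated molecules, by 0.8 kcal/mol, which counts as about the same. The step then has a barrier in electronic energy with zero-point energy above the separated molecules at ωB97M-V/def2-TZVP//B3LYP-D3(BJ)/def2-SVP in the gas phase that comes to 19.4 kcal/mol. Enthalpy stands beside it, with a barrier in enthalpy above the separated molecules at ωB97M-V/def2-TZVP//B3LYP-D3(BJ)/def2-SVP in the gas phase that comes to 19.1 kcal/mol.

Going from electronic energy to free energy (harmonic, 1 atm) at B3LYP-D3(BJ)/def2-SVP in the gas phase raises the barrier, counted from the separated molecules, by 13.6 kcal/mol. The saddle point stands at a barrier in free energy (harmonic, 1 atm) above the separated molecules at ωB97M-V/def2-TZVP//B3LYP-D3(BJ)/def2-SVP in the gas phase that comes to 32.2 kcal/mol. The treatment of the low modes is the next choice, and it brings a barrier in free energy (low modes after Grimme, 1 atm) above the separated molecules at ωB97M-V/def2-TZVP//B3LYP-D3(BJ)/def2-SVP in the gas phase that comes to 33.5 kcal/mol.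

One choice remains. The standard state of a free energy says at what pressure or concentration each species is counted, and for dissolved molecules that means a fixed concentration. Counted that way, the two treatments show a barrier in free energy (harmonic, 1 M) above the separated molecules at ωB97M-V/def2-TZVP//B3LYP-D3(BJ)/def2-SVP in the gas phase that comes to 30.3 kcal/mol and a barrier in free energy (low modes after Grimme, 1 M) above the separated molecules at ωB97M-V/def2-TZVP//B3LYP-D3(BJ)/def2-SVP in the gas phase that comes to 31.6 kcal/mol.

Where does the step lead?

The path has a reaction energy of -46.0 kcal/mol in electronic energy between the minima at the two ends of the path at ωB97M-V/def2-TZVP//B3LYP-D3(BJ)/def2-SVP in the gas phase.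

It also has a reaction energy of -53.7 kcal/mol in electronic energy between the minima at the two ends of the path at B3LYP-D3(BJ)/def2-SVP in the gas phase.

The step has a reaction energy of -55.0 kcal/mol in electronic energy between the separate, relaxed molecules of the two sides at ωB97M-V/def2-TZVP//B3LYP-D3(BJ)/def2-SVP in the gas phase.

The blind forecast of -29.0 kcal/mol for the reaction energy in electronic energy between the separate, relaxed molecules of the two sides at ωB97M-V/def2-TZVP//B3LYP-D3(BJ)/def2-SVP in the gas phase was 26.0 kcal/mol too high.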